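`C=C/[CH:3]=[N+:5](/C)[O-:7].C[C:8](C(F)(F)F)=[CH2:2]>>C=C[C@@H:3]1[N:5](C)[O:7][C@:8](C)(C(F)(F)F)[CH2:2]1`

`C=C/[CH:3]=[N+:5](/C)[O-:7].CO[C:8](C)=[CH2:2]>>C=C[C@H:3]1[N:5](C)[O:7][C@@:8](C)(OC)[CH2:2]1`

The two reactions drawn here belong to one class: read from left to right, each is a 1,3-dipolar cycloaddition of a nitrone to an alkene.

A single group on C8 of the alkene changes: the trifluoromethyl member carries a trifluoromethyl group there, and the methoxy member carries a methoxy group, bound to C8 through its oxygen. The nitrone is the same molecule in both reactions. Its C3 is double-bonded to N5 and carries a vinyl group; N5 carries a methyl group and O7, with a formal positive charge on N5 and a formal negative charge on O7. The alkene has a bare methylene end, C2, double-bonded to C8, and C8 also holds a methyl group and the varied group. In both members two bonds form: C3-C2 and O7-C8. C3-N5 drops to a single bond; C2-C8 drops to a single bond as well. No atom is lost, and the formal charges are gone in the product. The varied group stands directly on a reacting atom, the carbon that takes the new bond to O7. Each product is a saturated ring of five atoms, running O7, N5, C3, C2, C8. In it, N5 keeps its methyl group, C3 keeps its vinyl group with the double bond intact, C2 is a ring methylene, and C8 holds both the methyl group and the varied group.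

The kind of energy and the level stay the same throughout: electronic energy, at B3LYP-D3(BJ)/def2-SVP; both media use one set of geometries, optimised in the gas phase; gaps of 1.0 kcal/mol or less are left uncalled; a barrier means, for both members, the height above the separated molecules. The members are compared by their endo transition states, and the exo ones are left out. Endo and exo go by the alkene's methyl group here, and not by its trifluoromethyl or ether group.

In the gas phase the calculation gives 10.2 kcal/mol for the trifluoromethyl member and 12.9 kcal/mol for the methoxy member, a gap of 2.7 kcal/mol with the trifluoromethyl member as the lower.

The trifluoromethyl member's barrier stands at 12.6 kcal/mol and the methoxy member's at 16.3 kcal/mol in a conductor-like polarizable continuum model of acetonitrile; the gap is 3.7 kcal/mol, and the lower barrier is the trifluoromethyl member's.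

The trifluoromethyl member's barrier moves by +2.4 kcal/mol from the gas phase to the conductor-like model of acetonitrile, the methoxy member's by +3.4 kcal/mol; taken as the methoxy member's barrier less the trifluoromethyl member's, the gap is +2.7 kcal/mol in the gas phase and +3.7 kcal/mol in the conductor-like model of acetonitrile, a move of 1.0 kcal/mol.

Across 211 counted pairs of 286 reactions in this class, the median size of a barrier's move is 3.0 kcal/mol, that of a gap's move 0.5 kcal/mol; 1.0 kcal/mol or less is the move of eight gaps in ten; counted over the 136 pairs whose gap is called in the gas phase: the same order in the conductor-like model of acetonitrile in 115, the other order in 2, too close to call in 19; this pair is among those counted.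

For a further pair of this class, carry the gap over from the gas phase to the conductor-like model of acetonitrile unchanged and allow 1.0 kcal/mol, which covers eight cases of ten; the barriers themselves move at least twice as far: 3.0 kcal/mol in the median against 0.5 kcal/mol; what is counted is what the change of medium does to a pair's gap, not the error of the continuum model.

The gap of this pair moves by 1.0 kcal/mol, which lies within the 1.0 kcal/mol that covers eight cases of ten; the order of the two holds, with the trifluoromethyl member the lower in the gas phase as in the conductor-like model of acetonitrile.

How often such an estimate holds was counted on some computed cases of the class; for further cases it may hold less often.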